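`Cl[C:2]#[N+:1][O-:4].N#CC/[N:3]=[CH:9]/c1ccccc1`

At the transition state of this step the reacting atoms form a ring of five atoms: C2, N1 and O4 come from `[O-][N+]#CCl`, and N3 and C9 come from `N#CC/N=C/c1ccccc1`. Drawn whole, the step is `Cl[C:2]#[N+:1][O-:4].N#CC/[N:3]=[CH:9]/c1ccccc1>>N#CC[N:3]1[C:2](Cl)=[N:1][O:4][C@H:9]1c1ccccc1`. Two bonds form, C2-N3 and O4-C9. N3-C9 drops to a single bond, and N1-C2 drops from a triple to a double bond. The product is a five-membered ring with the phenyl group on C9 and the cyanomethyl group on N3.

The pair differs at one place. The chloro member has a chlorine on C2. In the hydrogen member the reactant is `C#[N+][O-]`, with a hydrogen in that position, and the partner stays as it is. The varied group sits directly on a reacting atom, one that gains a bond in the step.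

This discussion compares two calculated paths and assigns no cause. How high is the barrier in each member? What do the two forming bonds do at each transition state? What charge does C2 carry? Where does each step end?

Energies are given in electronic energy at ωB97M-V/def2-TZVP//B3LYP-D3(BJ)/def2-SVP in the gas phase and a barrier is counted from the separated molecules, unless something else is named. For the barrier itself, going from the hydrogen member to the chloro member lowers the barrier in electronic energy above the separated molecules at ωB97M-V/def2-TZVP//B3LYP-D3(BJ)/def2-SVP in the gas phase by 5.3 kcal/mol, from 12.1 kcal/mol to 6.8 kcal/mol.

Now the two transition states, one member beside the other. Bond orders are Wiberg bond orders in the IAO basis and charges are IAO charges, at B3LYP-D3(BJ)/def2-SVP. In the calculation, the transition state is early in both members.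

The group stands on C2. The bond to ask about next is C2-N3, then O4-C9 at the other end of the ring. How far has each come in the two members, and how evenly do they change? In the optimised structures, the two members are about the same in the mean share of their change in bond order that the two forming bonds have made, the charge on O4, the charge on N3, the charge on C9 and the synchronicity, all at the transition state.

The atom that bears the group remains: the charge on C2 at the transition state of the hydrogen member, -0.09 e, is more negative than that at the transition state of the chloro member, -0.02 e.

Both products hold the ring drawn above, with the chlorine or the hydrogen still on C2. At the end of the path, the reaction energy in electronic energy between the separate, relaxed molecules of the two sides at ωB97M-V/def2-TZVP//B3LYP-D3(BJ)/def2-SVP in the gas phase for the hydrogen member, -40.0 kcal/mol, is higher than that for the chloro member, -50.7 kcal/mol.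

Returning to the barrier, the barrier in electronic energy above the separated molecules at B3LYP-D3(BJ)/def2-SVP in the gas phase for the chloro member, 1.8 kcal/mol, is lower than that for the hydrogen member, 7.9 kcal/mol.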